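At the reactant end of the path, before any bond has started to change, the whole system is one molecule, `C[Si](C)(C)C[N:8]1[CH2:7][CH2:9][C:2]1=O`. Its core is a four-membered ring made of one nitrogen and three carbons. Going round that ring, N8 is joined to the carbonyl carbon C2, C2 to the methylene carbon C9, C9 to the methylene carbon C7, and C7 back to N8. The step as drawn is `C[Si](C)(C)C[N:8]1[CH2:7][CH2:9][C:2]1=O>>C[Si](C)(C)C[N:8]=[C:2]=O.[CH2:7]=[CH2:9]`. As drawn, from left to right, this step is a [2+2] cycloreversion of a beta-lactam to an alkene and an isocyanate.

Read from left to right, the drawing takes two bonds out of the ring. C9-C2 breaks. C7-N8 breaks. These two bonds share no atom, and each of the four ring atoms loses one ring neighbour. The other two ring bonds stay in place and change in order. C9-C7 rises to a double bond, and this pair of carbons leaves as ethene, `C=C`. N8-C2 rises to a double bond, and this pair stays in the second product, `C[Si](C)(C)CN=C=O`. The drawing shows no new connection between atoms that were apart in the reactant: one molecule on the left, two on the right, and every atom still accounted for.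

Next, what the reacting atoms carry. N8 bears the one substituent on the ring, a trimethylsilylmethyl group: a methylene carbon stands on N8, and on that methylene carbon stands a silicon atom with three methyl groups. The silicon lies outside the ring, two bonds from N8, and none of its bonds is among those that change. N8 keeps this group through the step, and it goes from three neighbours on the left to two on the right. C2 bears the carbonyl oxygen, drawn with a double bond on both sides of the arrow, and it carries no hydrogen. On the right, C2 has just two neighbours, N8 and that oxygen. C7 and C9 each bear two hydrogens and no other group, on both sides of the arrow, and no hydrogen moves anywhere in the step.

Energies are electronic, at B3LYP-D3(BJ)/def2-SVP in the gas phase, counted from the minimum at the reactant end of the path; how far a bond has come means the share made of its change in Wiberg bond order between the path's two ends. The barrier comes to 60.9 kcal/mol, the reaction energy to +16.4 kcal/mol. The saddle point in numbers: C9-C2 1.95 Å (bond order 0.41) and C7-N8 2.23 Å (bond order 0.22). There the two breaking bonds have come 67% of their way on the mean; in its class, 34 steps computed alike, the median is 66% and eight of ten lie between 55% and 66%: this step lies at the upper edge of that span. Cut in two at their median reaction energy, +13.8 kcal/mol, these steps part so: the less uphill half has its saddle points at a median of 62%, the other half at 66%: in this class the two halves do not part clearly; this step is of the more uphill half. Over 87 classes computed alike the classes' saddle points lie at a median of 27% in the most downhill third of the classes, by their median reaction energies (-107.9 kcal/mol to -31.5 kcal/mol), of 39% in the middle third and of 51% in the third at the uphill end (-9.5 kcal/mol to +39.7 kcal/mol); this step's class, at +13.8 kcal/mol, stands in the last third; for related steps textbooks know this direction, the more downhill the earlier the saddle point, as the Hammond postulate. Of every 100 steps of this step's class 0 have the bond in C9-C2's place further along at the saddle point, 94 the one in C7-N8's place, and in 6 the two are level or no call can be made; in this step C7-N8 is the further along.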